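In `CC/[N:8]=[CH:5]/[O:4][c:7]1ccccc1>>CC[N:8]([CH:5]=[O:4])[c:7]1ccccc1`, the bond C7-N8 has to be made and the bond C7-O4 has to be broken, which passes the ring carbon C7 from oxygen to nitrogen. The reactant is an open-chain molecule carrying one ring: a phenyl group, attached through C7 to O4. That ring bears no other substituent, and the two ring carbons next to C7 carry hydrogen. O4 is joined to C5, a carbon with one hydrogen that stands in a double bond to N8. N8 carries an ethyl group, and nothing else stands on it beside C5. Between the oxygen and the nitrogen, O4-C5 rises to a double bond and C5-N8 drops to a single bond. The product is a formamide in which N8 now bears three carbons, the ring carbon C7 among them, and O4 is the carbonyl oxygen on C5, with no bond to the ring.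

Of this reaction's class 54 reactions are computed by us and summarised on a card (the numbers of one class's reactions, counted together); each is, as drawn, a Chapman rearrangement; without exception they start from an imidate with an aromatic ring on its oxygen and a carbon group on its nitrogen. Measured from the minimum at the reactant end of the path, every barrier here is an electronic energy at ωB97M-V/def2-TZVP//B3LYP-D3(BJ)/def2-SVP in the gas phase. Half of the card's barriers lie under 44.4 kcal/mol, half over it; the middle eight tenths reach from 39.5 kcal/mol to 46.8 kcal/mol. On its own members, one left out at a time, the card's estimate errs by 2.8 kcal/mol on the mean and stays within two kcal/mol for 39% of them. The card's estimate for this reaction, made without it, comes to 44.3 kcal/mol. For this reaction the calculation gives a barrier of 45.0 kcal/mol. This reaction's barrier falls inside the span of eight of ten of the card's barriers. By 0.7 kcal/mol the estimate is too low: a miss smaller than the card's mean error, 2.8 kcal/mol. At the saddle point, the card has C7-N8 between 1.80 Å and 1.93 Å in eight of ten reactions and estimates 1.89 Å; calculated: 1.90 Å; the card has C7-O4 between 1.68 Å and 1.82 Å in eight of ten reactions and estimates 1.77 Å; calculated: 1.78 Å.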